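How far along its path does the saddle point of this step lie, and does the step stand with the others of its class?

Let us begin with the groups on the reacting atoms, as the drawing has them: `C[S@:4]([CH2:5][CH3:6])=[O:3]>>[CH2:6]=[CH2:5].C[S:4][OH:3]`. On the left stands one molecule, ethyl methyl sulfoxide. Its sulfur, S4, carries three groups: a methyl group, the oxygen O3 joined to it by a double bond, and an ethyl group. S4 is drawn with a defined configuration. In the ethyl group, C5 is the methylene carbon, bonded to S4 and to C6, and it bears two hydrogens. C6 is the terminal methyl carbon, and it bears three hydrogens, one of them the named H6. Neither carbon of the ethyl group carries any substituent other than hydrogen. O3 has no hydrogen on the left, and S4 is its only neighbour. The methyl group on sulfur carries no label and stays on sulfur on both sides of the arrow.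

On the right stand two molecules. One is ethene, built from C5 and C6 and the hydrogens that remain on them. The other is methanesulfenic acid, in which S4 holds the methyl group and O3, and O3 holds the former H6.

The step drawn here, read from left to right, is a sulfoxide syn elimination.

Now let us count what has to change, going by the labels. One bond forms, H6-O3, and it puts the hydrogen on the oxygen. Two bonds break: H6-C6 and C5-S4. C6-C5 is drawn single on the left and rises to a double bond in ethene. The sulfur-oxygen link is drawn double on the left and single on the right. The carbon that gives up H6 is C6, the carbon that parts from S4 is C5, and these two carbons are neighbours. S4 ends with two neighbours where it had three. One molecule thus becomes two in the single step drawn here.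

The calculation followed the path from the saddle point down to both ends. Our question now concerns H6-O3, H6-C6 and C5-S4 at that saddle point.

Energies are electronic, at B3LYP-D3(BJ)/def2-SVP in the gas phase, counted from the minimum at the reactant end of the path; how far a bond has come means the share made of its change in Wiberg bond order between the path's two ends. 24.4 kcal/mol up to the saddle point, +7.8 kcal/mol from end to end of the path. The saddle point in numbers: H6-O3 1.26 Å (bond order 0.43), H6-C6 1.36 Å (bond order 0.46) and C5-S4 2.42 Å (bond order 0.42). The 34 steps of its class, computed alike, have a median of 50% for how far the three forming and breaking bonds have come at the saddle point, and eight of ten lie between 49% and 52%; here it is 52% on the mean: this step lies at the upper edge of that span, within a point of its end. These steps split at their median reaction energy, +1.1 kcal/mol: the half with the lower reaction energies has its saddle points at a median of 50%, the other half at 51%: within a point of each other: in this class the two halves do not part; this step is of the half with the higher reaction energies. The 116 classes computed alike, cut in three by their median reaction energies: in the most downhill third (-107.7 kcal/mol to -31.9 kcal/mol) the classes' saddle points lie at a median of 27%, in the middle third at 40%, in the third at the uphill end (-6.0 kcal/mol to +37.8 kcal/mol) at 51%; this step's class, at +1.1 kcal/mol, is of the last third; for related steps textbooks know this direction, the more downhill the earlier the saddle point, as the Hammond postulate. Within 2 points of the median of this step's class: there lie eight of ten or more of its steps, and so much a next step of the class has to allow for. A basis as small as def2-SVP describes oxidised sulfur poorly. On the same geometries the more reliable ωB97M-V/def2-TZVP gives this step a barrier of 36.4 kcal/mol and a reaction energy of +16.3 kcal/mol. At ωB97M-V/def2-TZVP the median reaction energy for this step's class would be about +10 kcal/mol in place of +1.1 kcal/mol.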